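`C[C:2]([N+](=O)[O-])=[CH2:1].FC(F)(F)[C:7](=[O:9])[O:3][OH:6]`

Start with the alkene: C2 carries a methyl group and a nitro group, and C1 is a bare methylene end. Now the oxidant: a trifluoromethyl group sits on the carbonyl carbon C7, and a chain runs from C7 through O3 to O6, which holds H6. Here is the whole step: `C[C:2]([N+](=O)[O-])=[CH2:1].FC(F)(F)[C:7](=[O:9])[O:3][OH:6]>>C[C@:2]1([N+](=O)[O-])[CH2:1][O:6]1.FC(F)(F)[C:7]([OH:9])=[O:3]`. The step drawn here, read from left to right, is an epoxidation of an alkene by a peracid (the Prilezhaev reaction).

Which bonds must change? O6 ends up bonded to C1 and C2, so C1-O6 and C2-O6 form. O6-O3 and O6-H6 break, and H6-O9 forms. C1-C2 and C7-O9 drop to single bonds, and C7-O3 rises to a double bond.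

What would you guess from the structures alone? The forecaster reasoned that the nitro group on C2 would pull electron density out of the double bond and raise the barrier. The forecaster expected the trifluoromethyl group to make the peracid a much stronger electrophile, which should partly offset that deactivation. The forecaster also expected a downhill reaction, since the weak oxygen-oxygen bond and a carbon-carbon pi bond would be traded for two strong carbon-oxygen bonds, and mistakenly counted a carbonyl pi bond as a further gain, though it only replaces the one that the peracid loses.

How high is the climb? From here on, what follows is electronic energy at ωB97M-V/def2-TZVP on geometries from B3LYP-D3(BJ)/def2-SVP in the gas phase wherever nothing else is named, with each barrier counted from the separated molecules. The calculation arrives at a barrier in electronic energy above the separated molecules at ωB97M-V/def2-TZVP//B3LYP-D3(BJ)/def2-SVP in the gas phase that comes to 24.9 kcal/mol. The blind forecast of 22.0 kcal/mol for the barrier in electronic energy above the separated molecules at ωB97M-V/def2-TZVP//B3LYP-D3(BJ)/def2-SVP in the gas phase came out 2.9 kcal/mol too low.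

What happens when you go beyond bare electronic energy? Zero-point energy is the vibrational energy that a molecule keeps even in its lowest vibrational state. With that term you have a barrier in electronic energy with zero-point energy above the separated molecules at ωB97M-V/def2-TZVP//B3LYP-D3(BJ)/def2-SVP in the gas phase that comes to 24.5 kcal/mol. Next on the ladder stands a barrier in enthalpy above the separated molecules at ωB97M-V/def2-TZVP//B3LYP-D3(BJ)/def2-SVP in the gas phase that comes to 24.5 kcal/mol. Free energy brings a barrier in free energy (harmonic, 1 atm) above the separated molecules at ωB97M-V/def2-TZVP//B3LYP-D3(BJ)/def2-SVP in the gas phase that comes to 35.4 kcal/mol. Change the treatment of the low modes, move the standard state, and you land on a barrier in free energy (low modes after Grimme, 1 M) above the separated molecules at ωB97M-V/def2-TZVP//B3LYP-D3(BJ)/def2-SVP in the gas phase that comes to 35.2 kcal/mol.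

What if you keep the geometries and swap the level? With the saddle point and the minima on both sides kept as optimised at B3LYP-D3(BJ)/def2-SVP, the barrier in electronic energy above the separated molecules in the gas phase comes to 12.6 kcal/mol at B3LYP-D3(BJ)/def2-SVP, 14.9 kcal/mol at B3LYP/6-31G(d), 15.9 kcal/mol at PBE0-D3(BJ)/def2-SVP, 24.5 kcal/mol at ωB97X-D/def2-TZVP and 24.9 kcal/mol at ωB97M-V/def2-TZVP.

And a solvent? Going from the gas phase to a conductor-like polarizable continuum model of acetonitrile at B3LYP-D3(BJ)/def2-SVP, in electronic energy, lowers the barrier, counted from the separated molecules, by 2.3 kcal/mol. For toluene, going from the gas phase to a conductor-like polarizable continuum model of toluene at B3LYP-D3(BJ)/def2-SVP, in electronic energy, lowers the barrier, counted from the separated molecules, by 1.1 kcal/mol.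

Where does the step lead? The path has a reaction energy of -56.8 kcal/mol in electronic energy between the minima at the two ends of the path at ωB97M-V/def2-TZVP//B3LYP-D3(BJ)/def2-SVP in the gas phase. The two sides have a reaction energy of -52.8 kcal/mol in electronic energy between the separate, relaxed molecules of the two sides at ωB97M-V/def2-TZVP//B3LYP-D3(BJ)/def2-SVP in the gas phase. The blind forecast of -52.0 kcal/mol for the reaction energy in electronic energy between the separate, relaxed molecules of the two sides at ωB97M-V/def2-TZVP//B3LYP-D3(BJ)/def2-SVP in the gas phase came out 0.8 kcal/mol too high, which counts as a hit.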